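Let us start with what the forecaster could see: the drawn structures, the bonds that change, the level and the medium. It saw no length, no charge and no energy from the calculation.

We write the step on the board: `C[N+:9](=[CH2:4])[N-:3]C(=O)C(F)(F)F.C/[CH:5]=[CH:6]\[N+](=O)[O-]>>C[N:9]1[CH2:4][C@H:6]([N+](=O)[O-])[C@H:5](C)[N:3]1C(=O)C(F)(F)F`.

As drawn, from left to right, this step is a 1,3-dipolar cycloaddition of an azomethine imine to an alkene.

Partner A is `[CH2:4]=[N+:9](C)[N-:3]C(=O)C(F)(F)F`, which bears N3, C4 and N9, and partner B is `C/[CH:5]=[CH:6]\[N+](=O)[O-]`, which bears C5 and C6.

Reading the drawing, C4 is the methylene end of partner A, double-bonded to N9, and N9 carries a methyl group and a formal positive charge. N3 is bonded to N9 and carries the formal negative charge and the trifluoroacetyl group. In partner B, C5 and C6 share the double bond; C5 bears a methyl group and C6 bears the nitro group. C4-C6 forms and N3-C5 forms, while C4-N9 and C6-C5 each drop to a single bond. The product is a five-membered ring.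

The forecaster reasoned that the nitro group would make C5 strongly electrophilic. It thought that N3 would stay the nucleophilic end of partner A despite the trifluoroacetyl group. The forecaster expected N3-C5 to be clearly the shorter forming bond at the transition state and C4-C6 to be still long. The forecaster concluded that the transition state would be central because one forming bond would be well developed and the other would have hardly begun. For the barrier, the forecaster thought that the nitro group would make partner B a reactive partner, but it reasoned that the trifluoroacetyl group would pull electron density from N3. It expected the methyl group on C5 to hinder the bond forming there. The forecaster judged the barrier from that balance.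

Now the calculation. We are looking at the exo transition state, and the path runs in one stage. The saddle point carries a single imaginary frequency of 313i cm-1.

Take the carbon-carbon contact: the optimised structure has a C4-C6 distance of 2.18 Å at the transition state. The forecast of 2.55 Å for C4-C6 is 0.37 Å longer than the calculated value.

At the nitrogen end we read an N3-C5 distance of 2.21 Å. The forecast of 2.05 Å for N3-C5 is 0.16 Å shorter than the calculated value.

Beside those we write the closed ring: a C4-C6 distance of 1.53 Å at the product end of the path and an N3-C5 distance of 1.49 Å.

We turn to bond orders, and the charges are IAO charges and the bond orders are of Wiberg's kind, in the IAO basis, at B3LYP-D3(BJ)/def2-SVP. The bond order of C4-C6 at the transition state, 0.35, and that of N3-C5, 0.32, are about the same. Inside the partners the saddle point has a bond order of 1.43 for C4-N9 at the transition state and a bond order of 1.42 for C6-C5. The motion across the saddle point has its own division: C4-C6 makes up 75% of the stretching of the two forming bonds in the imaginary mode, and N3-C5 makes up 25% of the stretching of the two forming bonds in the imaginary mode. Measured against the whole path, C4-C6 stands at 35% of its change in bond order at the transition state, and N3-C5 stands at 33% of its change in bond order. The two forming bonds have made 34% of their change in bond order on average, with a synchronicity of 0.97 at the transition state.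

And the saddle point as a whole? The blind forecast that the transition state would be central does not hold: the transition state is early.

What passes between the partners? Partner A has given up 0.03 e of charge at the transition state, and partner B has taken up 0.03 e of charge at the transition state. For the separate partners we put up the frontier orbitals, the HOMO of partner A at -6.8 eV at B3LYP-D3(BJ)/def2-SVP and the LUMO of partner B at -2.5 eV at B3LYP-D3(BJ)/def2-SVP. The gap from the HOMO of partner A to the LUMO of partner B at B3LYP-D3(BJ)/def2-SVP, 4.3 eV, is smaller than the gap from the HOMO of partner B to the LUMO of partner A at B3LYP-D3(BJ)/def2-SVP, 5.6 eV.

Now the energies. The setting, unless another is named: electronic energy, ωB97M-V/def2-TZVP//B3LYP-D3(BJ)/def2-SVP, the gas phase, with a barrier measured from the complex of the two partners. Pulling each partner into its saddle-point shape has a price: the electronic distortion energy of partner B at B3LYP-D3(BJ)/def2-SVP in the gas phase, 9.2 kcal/mol, is smaller than that of partner A, 13.9 kcal/mol. Between the two partners stands an electronic interaction energy of -22.0 kcal/mol between the two distorted partners at the transition state at B3LYP-D3(BJ)/def2-SVP in the gas phase. Over the whole step the calculation gives a reaction energy of -36.1 kcal/mol at ωB97M-V/def2-TZVP//B3LYP-D3(BJ)/def2-SVP in the gas phase, in electronic energy, between the minima at the two ends of the path.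

The climb itself comes to a barrier of 11.9 kcal/mol at ωB97M-V/def2-TZVP//B3LYP-D3(BJ)/def2-SVP in the gas phase, in electronic energy, above the complex of the two partners. The blind forecast of 14.0 kcal/mol for the barrier in electronic energy above the complex of the two partners at ωB97M-V/def2-TZVP//B3LYP-D3(BJ)/def2-SVP in the gas phase lies 2.1 kcal/mol over the calculated value.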